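`CC1(C(=O)C(F)(F)F)CC[C:5](=[O+:9][O-:6])[CH2:4]C1`

The bonds to be made and broken are H4-O6 and H4-C4, in the reaction `CC1(C(=O)C(F)(F)F)CC[C:5](=[O+:9][O-:6])[CH2:4]C1>>C[C@@]1(C(=O)C(F)(F)F)CC[C:5]([O:9][OH:6])=[CH:4]C1`. As drawn, from left to right, this step is a 1,4-shift of a hydrogen from the syn alkyl group of a carbonyl oxide to its end oxygen. The reactant, `CC1(C(=O)C(F)(F)F)CC[C:5](=[O+:9][O-:6])[CH2:4]C1`, is built on a six-membered carbocycle. One ring carbon carries the carbonyl oxide unit, and the ring carbon opposite it carries a methyl group and a trifluoroacetyl group. In the carbonyl oxide, C5 is double-bonded to O9, which has a formal positive charge, and O9 is single-bonded to O6, which has a formal negative charge. C4 is a ring methylene carbon bonded to C5, and it bears H4 and one other hydrogen. The ring neighbour on the other side of C5 is also a methylene carbon. The product, `C[C@]1(C(=O)C(F)(F)F)C[CH:4]=[C:5]([O:9][OH:6])CC1`, is an alkenyl hydroperoxide on a cyclohexene ring, and it is drawn with formal charges on no atom. H4 passes from C4 to O6: the H4-O6 bond forms and the H4-C4 bond breaks. C4-C5 rises to a double bond, and C5-O9 drops to a single bond. In the product, C4 bears one hydrogen, O6 bears the former H4, and O9 links O6 to C5. The product drawing specifies the configuration at the carbon bearing the methyl and trifluoroacetyl groups; the reactant drawing leaves it open. The comparison is of electronic energies in the gas phase; a reaction energy is the difference between the reactant and the product, each at its lowest located minimum; the geometries come from B3LYP-D3(BJ)/def2-SVP and stay the same at both levels. This step's reaction energy reads -24.0 kcal/mol at M06-2X/def2-TZVP and -22.2 kcal/mol at ωB97M-V/def2-TZVP, a shift of +1.8 kcal/mol. Within the class, over 63 counted steps, the shift has its median at +1.7 kcal/mol; +1.3 kcal/mol to +2.2 kcal/mol holds eight of ten; not among those counted, this step lies inside that span. For a further step of this class, the class's rule gives that step's reaction energy at ωB97M-V/def2-TZVP as the one at M06-2X/def2-TZVP plus 1.7 kcal/mol, with a margin of 0.5 kcal/mol, as far as that span reaches from the median; the margin is on the shift between the two levels alone, not on how accurate either level is. This step by the rule: -24.0 kcal/mol plus 1.7 kcal/mol comes to -22.3 kcal/mol; the calculation at ωB97M-V/def2-TZVP has -22.2 kcal/mol; the difference, 0.1 kcal/mol, is inside the margin; if the 1.7 kcal/mol is left out, the gap comes to 1.8 kcal/mol.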